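`C[C:4]#[CH:2].COC(OC)[S:9][OH:7]`

Start with the bonds you have to make and break, C4-H7, C2-S9 and O7-H7, and read them off the labels in `C[C:4]#[CH:2].COC(OC)[S:9][OH:7]>>COC(OC)[S@:9](/[CH:2]=[CH:4]/C)=[O:7]`. As drawn, from left to right, this step is a syn addition of a sulfenic acid to an alkyne over five centres, giving the vinyl sulfoxide. What do you have on the left? One molecule is an alkyne of three carbons: C2 is its terminal carbon and carries one hydrogen, and C4 carries a methyl group. The other is a sulfenic acid: S9 is bonded to O7, O7 carries H7, and the second neighbour of S9 is a carbon with two methoxy groups and one hydrogen. Where does H7 go? It passes from O7 to C4: O7-H7 breaks and C4-H7 forms. What does S9 take up? It takes up C2, in the new bond C2-S9. And the alkyne? The triple bond between C4 and C2 is drawn as a double bond in the product, with S9 and H7 on the same side of it and the methyl group across from S9. O7, now without its hydrogen, is drawn double-bonded to S9, which has three neighbours and a defined configuration. Every barrier here is an electronic energy at B3LYP-D3(BJ)/def2-SVP; each barrier stands above the separated molecules; nothing was optimised in a solvent model: the gas-phase geometries are kept, and the energy in such a model is computed on them as they are. From the gas phase to a conductor-like polarizable continuum model of acetonitrile this step's barrier goes from 11.6 kcal/mol to 14.3 kcal/mol; the shift with the change of medium is +2.7 kcal/mol. In the class as counted, 338 steps, the shifts centre on a median of +3.0 kcal/mol, with eight of ten inside +2.3 kcal/mol to +3.7 kcal/mol; this step, itself counted, lies within that span. Should a further step of the class come up, the barrier in the gas phase plus 3.0 kcal/mol serves as the estimate of the one in the conductor-like model of acetonitrile, in most cases within 0.7 kcal/mol (so far does the span reach from its median); such a margin leaves the continuum model's own error aside. Carried out on this step, the rule gives 11.6 kcal/mol plus 3.0 kcal/mol, that is 14.6 kcal/mol; the calculation in the conductor-like model of acetonitrile gives 14.3 kcal/mol; the gap, 0.3 kcal/mol, lies inside the margin; with nothing added the gap would be 2.7 kcal/mol.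

How often such an estimate holds was counted on some computed cases of the class; for further cases it may hold less often.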